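In `C#[C:9][C:6](C)(C[OH:4])[CH:1]=[O:3]` the quaternary carbon C6 carries four carbon groups: a methyl group, the ethynyl group through C9, the aldehyde carbon C1 with its oxygen O3, and a methylene group that bears the hydroxyl oxygen O4 with its hydrogen H4. The product `C#[C:9][CH:1]([OH:3])[C:6]1(C)C[O:4]1` keeps the same atoms in another arrangement. The ethynyl group now stands on C1, which has become a carbinol carbon, and O4 is joined to C6 as well as to the methylene carbon, so a three-membered ring of two carbons and one oxygen has closed. Reading the two drawings against each other gives the list of changes. C6-C9 breaks and C1-C9 forms, which moves the ethynyl group from one carbon to its neighbour. O4-H4 breaks and O3-H4 forms, which hands the hydrogen from the hydroxyl oxygen to the aldehyde oxygen. C6-O4 forms and fills the place that C9 leaves on C6. C1-O3 drops to a single bond. Three bonds form and two break in the same step, and at the saddle point the reacting atoms form a ring of six atoms.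

How high is the barrier of such a rearrangement, and what does the product cost against the reactant? The saddle point and the minima on both sides were optimised at B3LYP-D3(BJ)/def2-SVP, and every other level is a single point on those geometries. As a convention, energies are given in electronic energy at B3LYP-D3(BJ)/def2-SVP in the gas phase, unless something else is named, and a barrier is counted from the minimum at the reactant end of the path. At the geometry's own level the step has a 69.3 kcal/mol barrier in electronic energy above the minimum at the reactant end of the path at B3LYP-D3(BJ)/def2-SVP in the gas phase. Between reactant and product the same calculation finds a reaction energy in electronic energy between the minima at the two ends of the path at B3LYP-D3(BJ)/def2-SVP in the gas phase that comes to 21.4 kcal/mol.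

What do the other two levels give for the same quantities? The next level yields a 72.8 kcal/mol barrier in electronic energy above the minimum at the reactant end of the path at M06-2X/def2-TZVP//B3LYP-D3(BJ)/def2-SVP in the gas phase. Set against the geometry's own level, in electronic energy in the gas phase, the change from B3LYP-D3(BJ)/def2-SVP to M06-2X/def2-TZVP//B3LYP-D3(BJ)/def2-SVP raises the barrier, counted from the minimum at the reactant end of the path, by 3.5 kcal/mol. For the two minima this level has a reaction energy in electronic energy between the minima at the two ends of the path at M06-2X/def2-TZVP//B3LYP-D3(BJ)/def2-SVP in the gas phase that comes to 16.9 kcal/mol. The third level assigns the step a 71.3 kcal/mol barrier in electronic energy above the minimum at the reactant end of the path at ωB97M-V/def2-TZVP//B3LYP-D3(BJ)/def2-SVP in the gas phase. Its result for the two ends of the path is a reaction energy in electronic energy between the minima at the two ends of the path at ωB97M-V/def2-TZVP//B3LYP-D3(BJ)/def2-SVP in the gas phase that comes to 18.7 kcal/mol. As for the shift, in electronic energy in the gas phase, the change from B3LYP-D3(BJ)/def2-SVP to ωB97M-V/def2-TZVP//B3LYP-D3(BJ)/def2-SVP raises the barrier, counted from the minimum at the reactant end of the path, by 1.9 kcal/mol.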